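`[CoH:4]<-1(<-[C-]#[O+])(<-[CH:1](=[CH2:5]1)C[C@H]1C(O[C@@H]2[C@H]1N(C(=O)OCC)CC2)=O)(<-[C-]#[O+])<-[P:3](c1ccccc1)(C)C`

A: The organic partner is a lactone fused to a pyrrolidine, with an ethoxycarbonyl group on the ring nitrogen and an allyl group on the lactone ring. The alkene of that allyl group, C1 and C5, is bound to Co4. Here is the step for this allyl lactone cobalt hydride: `[CoH:4]<-1(<-[C-]#[O+])(<-[CH:1](=[CH2:5]1)C[C@H]1C(O[C@@H]2[C@H]1N(C(=O)OCC)CC2)=O)(<-[C-]#[O+])<-[P:3](c1ccccc1)(C)C>>[Co:4](<-[P:3](C)(C)c1ccccc1)(<-[C-]#[O+])(<-[C-]#[O+])[C@@H:1]([CH3:5])C[C@@H]1[C@@H]2N(C(OCC)=O)CC[C@@H]2OC1=O`

B: How do I read the bonds to the metal?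

A: Arrows in the drawing mark ligand atoms that lend electrons to the metal, and arrows from neighbouring carbons stand for one side-on hold.

B: What else sits on the metal?

A: At the start Co4 carries dimethylphenylphosphine and two carbon monoxide ligands. The hydrogen H4 sits there as well, and P3 carries the phenyl group and both methyl groups.

B: And what moves?

A: The step is a hydride shift from cobalt to the end carbon of a bound alkene. C5-H4 forms while Co4-H4 and Co4-C5 turn into an agostic contact. In the final drawing C1 holds Co4, the new methyl group at C5 and the methylene link to the lactone.

B: Now the figures, please.

A: The origin of both energies and geometries is the neural network potential OrbMol v2; OrbMol v2 imitates ωB97M-V/def2-TZVPD, and a small network trained at this level on similar steps corrected both geometries and energies. All three points were calculated as singlets.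

B: Does the metal let go of H4 and C5 entirely?

A: It is not drawn, but at the end H4 and C5 are still held by Co4, an agostic contact.

B: Where does the phosphine stand relative to the hydrogen?

A: At the start P3 stands opposite H4 on Co4, and at the end it stands beside H4.

B: How does the alkene lie on the metal?

A: The alkene starts turned across the bond from Co4 to H4 and has not fully lined up at the saddle point. At the top of the barrier the angle C1-Co4-H4 comes to 87°.

B: What do the lengths of the moving atoms say?

A: C5-H4 is 1.64 Å at the top of the barrier and 1.17 Å in the final form. Co4-H4 passes from 1.46 Å in the starting form to 1.49 Å at the top of the barrier and to 1.75 Å in the final form. Co4-C5 is 2.06 Å in the starting form, 2.11 Å at the top of the barrier and 2.21 Å in the final form.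

B: And the carbon framework with the phosphine?

A: In the starting form C1-C5 is 1.40 Å, at the top of the barrier 1.40 Å, in the final form 1.50 Å. At the top of the barrier Co4-C1 is 2.07 Å, in the final form 1.96 Å. Co4-P3 runs from 2.23 Å through 2.17 Å at the top of the barrier to 2.16 Å.

B: What are the energies?

A: The scale is gas-phase electronic energy, from the first minimum. The step climbs over a 9.1 kcal/mol barrier. A single initial conformer lies behind the barrier. The end lies 2.3 kcal/mol above the start. The profile also gives 6.8 kcal/mol for the reverse step.

B: What about the travelling hydrogen in those energies?

A: The electronic energies contain no zero-point energy, while a hydrogen moves in this step.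

B: And the other forms and groups of this complex?

A: Forms with the ligands rearranged were not computed. No other reactive group of the molecule was tried. The calculation did not choose which carbon ends on cobalt; the drawing set it.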